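`CC[S:5]([CH2:8][CH3:4])=[N:9]S(=O)(=O)c1ccoc1`

Notes to self, starting at the sulfur: S5 carries two ethyl groups and is drawn with a double bond to N9, and N9 bears a sulfonyl group that carries a furan ring. One of the ethyl groups holds the reacting atoms: C8 is its methylene on S5, C4 is its methyl end, and H4 is one of the hydrogens on C4. The reaction as drawn: `CC[S:5]([CH2:8][CH3:4])=[N:9]S(=O)(=O)c1ccoc1>>[CH2:4]=[CH2:8].CC[S:5][NH:9]S(=O)(=O)c1ccoc1`. The step drawn here, read from left to right, is a syn elimination of a sulfilimine over five centres, the nitrogen taking the beta hydrogen, giving an alkene and a sulfenamide. On the left stands the one molecule, the sulfilimine. The H4-C4 bond breaks and the H4-N9 bond forms, which moves that hydrogen from carbon to nitrogen. The C8-S5 bond breaks as well, cutting the two-carbon unit loose from sulfur. Two molecules stand on the right. One is the alkene, where C4-C8 rises to a double bond and each carbon is a methylene end. The other is the sulfenamide, where S5-N9 drops to a single bond: S5 has the remaining ethyl group and N9 as its two neighbours, and N9 now bears the former H4 beside the sulfonyl group.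

On geometries from B3LYP-D3(BJ)/def2-SVP throughout: electronic energies in the gas phase, with barriers from the reactant at its lowest located minimum. Between B3LYP/def2-SVP and B3LYP-D3(BJ)/def2-SVP this step's barrier moves by +0.5 kcal/mol: from 22.9 kcal/mol to 23.4 kcal/mol. The median move among 95 steps of its class computed alike is 0.0 kcal/mol; eight of ten are found in the span from -0.8 kcal/mol to +0.8 kcal/mol: this step lies inside that span. In the median the class hardly moves, by 0.0 kcal/mol: what matters is the allowance; take what B3LYP/def2-SVP gives for the barrier of a next step computed alike, add the class's median, and the result estimates the B3LYP-D3(BJ)/def2-SVP barrier within an allowance of 0.8 kcal/mol: it held in eight of ten or more of these steps. With no median added, this step's two barriers, 22.9 kcal/mol and 23.4 kcal/mol, are 0.5 kcal/mol apart; counting the median in, the sum is 22.9 kcal/mol, the distance 0.5 kcal/mol: within the allowance. This step belongs to the 95 steps counted. With the geometries unchanged, a better level, ωB97M-V/def2-TZVP, gives this step a barrier of 35.3 kcal/mol.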